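In `N#Cc1ccc([C:6]([CH:8]=[CH2:4])=[N+:2]=[N-:7])cc1>>N#Cc1ccc([C:6]2=[CH:8][CH2:4][N:7]=[N:2]2)cc1`, C4-N7 has to form, C4-C8 drops to a single bond and C8-C6 rises to a double bond. The step drawn here, read from left to right, is a 1,5-electrocyclisation of a vinyldiazo compound to a 3H-pyrazole. The reactant is one neutral molecule, and every change happens within it. A benzene ring carries a cyano group and, para to that group, the diazo carbon C6. C6 has three neighbours: the aryl ring, C8 of the vinyl group, and N2 of the diazo unit. N2 is the inner nitrogen and has the formal positive charge. N7 is the terminal nitrogen and has the formal negative charge. C8 bears one hydrogen and C4, the methylene end of the vinyl group, bears two. No substituent other than hydrogen stands on C8 or C4. The reacting atoms make an open chain of five, running C4, C8, C6, N2, N7, and its two ends are the atoms that become bonded. N2-N7 is drawn as a double bond on both sides of the arrow. No hydrogen moves, no atom leaves, and the aryl ring and its cyano group keep all their drawn bonds. The product holds a new five-membered ring of C6, C8, C4, N7 and N2, closed by C4-N7. C4 now bears two hydrogens, C8 and N7. C6 keeps the aryl ring, with a double bond to C8 and a single bond to N2, and neither nitrogen has a formal charge. Both barriers are electronic energies in the gas phase, counted from the reactant at its lowest located minimum, on geometries from B3LYP-D3(BJ)/def2-SVP. The barrier of this step: 24.4 kcal/mol at B3LYP/def2-SVP; 24.1 kcal/mol at B3LYP-D3(BJ)/def2-SVP; the move, -0.3 kcal/mol. Its class, 54 steps computed alike, has a median of -0.3 kcal/mol for that change, with eight of ten from -0.7 kcal/mol to -0.1 kcal/mol: this step lies inside that span. The class's median move, -0.3 kcal/mol, is small: what counts on a next step of this class computed alike is the allowance: the barrier at B3LYP/def2-SVP with the median added came within 0.4 kcal/mol of the barrier at B3LYP-D3(BJ)/def2-SVP in eight of ten or more of these steps. On this step itself 24.4 kcal/mol with the median added gives 24.1 kcal/mol, 0.0 kcal/mol from the 24.1 kcal/mol at B3LYP-D3(BJ)/def2-SVP: within that allowance.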